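Bonds to make in `O=C1CC[N+:9](=[CH2:4])[N-:2]1.C=CC[CH:7]=[CH2:1]>>C=CC[C@@H:7]1[CH2:4][N:9]2CCC(=O)[N:2]2[CH2:1]1`: C4-C7 and N2-C1. Those two form, and nothing breaks outright. C4-N9 drops to a single bond, and C7-C1 drops to a single bond as well.

As drawn, from left to right, this step is a 1,3-dipolar cycloaddition of an azomethine imine to an alkene.

Start with the dipole, `O=C1CC[N+:9](=[CH2:4])[N-:2]1`. Its ring has five atoms: two nitrogens, the carbonyl carbon and two methylene carbons. N2 sits next to the carbonyl and is drawn with the minus sign; N9 is drawn with the plus sign and carries the exocyclic methylene C4 through a double bond.

The alkene partner is `C=CC[CH:7]=[CH2:1]`. C1 is its terminal methylene, C7 is the carbon next to it, and C7 bears the allyl group. The double bond of that allyl group takes no part in the step as drawn: it stands unchanged in `C=CC[C@@H:7]1[CH2:4][N:9]2CCC(=O)[N:2]2[CH2:1]1`.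

Now trace the drawn product. A new ring runs through N9, C4, C7, C1 and N2, back to N9. The product has two fused five-membered rings. C4 and C1 are methylene carbons on both sides of the arrow, and C7 keeps its one hydrogen and its allyl group. Neither N2 nor N9 bears a sign in the product; it is drawn neutral. The transition state here is exo, with the allyl group on C7 as the reference group.

Conventions come before any numbers. For these notes, here the level is B3LYP-D3(BJ)/def2-SVP in the gas phase, energies are told in electronic energy and a barrier is measured from the complex of the two partners, save where something else is named. Also, by bond order is meant the Wiberg bond order in the IAO basis, by charge the IAO charge. The path has a single stage.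

Now along the path, with an eye on C4-C7 and N2-C1: at 26% of the stretch of the path in which the bonds change, the electronic energy at B3LYP-D3(BJ)/def2-SVP in the gas phase is 10.2 kcal/mol above the complex of the two partners, with C4-C7 at 2.48 Å (bond order 0.14), N2-C1 at 2.47 Å (0.12).

How high is the barrier? The calculation finds a barrier that comes to 13.8 kcal/mol above the complex of the two partners, in electronic energy at B3LYP-D3(BJ)/def2-SVP in the gas phase. Right beside it stands a barrier that comes to 16.5 kcal/mol above the complex of the two partners, in electronic energy at ωB97M-V/def2-TZVP//B3LYP-D3(BJ)/def2-SVP in the gas phase.

Where does the transition state lie along the stretch? 47% of the stretch of the path in which the bonds change lies before the transition state. And how far have C4-C7 and N2-C1 come there? The two forming bonds have made 35% of their change in bond order at the transition state, on average: by that measure (under 40% early, over 60% late) it is early; where it lies on the way, in per cent of the stretch, is another measure.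

Next stop on the path, again C4-C7 and N2-C1: at 98% of the stretch of the path in which the bonds change, the electronic energy at B3LYP-D3(BJ)/def2-SVP in the gas phase is 19.4 kcal/mol below the complex of the two partners, with C4-C7 at 1.58 Å (bond order 0.95), N2-C1 at 1.61 Å (0.90).

From the point at 98% of that stretch the energy has 15.5 kcal/mol yet to fall to the minimum at the product end of the path. The calculation gives a reaction energy that comes to -34.9 kcal/mol between the minima at the two ends of the path, in electronic energy at B3LYP-D3(BJ)/def2-SVP in the gas phase.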